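How high is the barrier of the step `C1C[C@@]23O[C@]4(C[C@@]3(C)[OH:3])C(C[C@H]2[C@]1(O)C)=C(C)C(=O)O4.n1(c[n+:8]([C:9](C)=O)cc1)C.CC([O-:2])=O>>CC1C(O[C@@]23O[C@]4([C@@](C)(C2)[O:3][C:9](C)=O)CC[C@](O)([C@@H]4CC=13)C)=O.[OH:2]C(=O)C.c1c[n:8]cn1C`, and how long are O3-C9 and O3-H3 at its transition state?

The forecaster reasoned that the carbonyl of the acetyl methylimidazolium would be highly electrophilic and that its leaving group would be good, which should favour a low barrier. Against this, the forecaster thought the approach to C9 would be difficult for an oxygen on a fully substituted carbon within a polycyclic cage. It also expected the ion pair to reorganise so that the acetate could serve as the base without attacking C9. The forecaster judged that the barrier would lie above that of a primary alcohol and far below that of an uncatalysed reaction.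

For the transition state, the forecaster reasoned that an alcohol in the gas phase would be much less acidic than acetic acid. It therefore expected the acetate to remove the proton only after O3 had bonded substantially to C9, with the two events coupled. The forecaster pictured a saddle point like a tetrahedral adduct, with O3-C9 well formed but long. It expected the proton to be in flight, with O3-H3 stretched. It also reasoned that positive character developing on O3 would make the hydroxyl group much more acidic and would push H3 toward the acetate. The forecaster was given the structures, the changing bonds, the method and what was asked, but no number.

The change drawn is an acyl transfer from an acyl imidazolium ion to an alcohol, with a carboxylate taking the proton.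

As drawn, O3-C9 forms, H3-O2 forms, C9-N8 breaks and O3-H3 breaks. In the product O3 carries the acetyl group, the former H3 sits on O2 of the acetic acid, and N8 is a ring nitrogen with no acyl group. The substrate carries a second hydroxyl group, which stays unchanged in the product.

The neural network potential OrbMol v2 gave the energies and coordinates. The potential approximates ωB97M-V/def2-TZVPD. A small network taught on like steps at the potential's target DFT level adjusted the electronic energies and left the geometries unchanged.

The zero is the minimum on the reactant side, in gas-phase electronic energy; in that minimum the molecules form one complex.

For the step as a whole, the computation yields a -16.7 kcal/mol reaction energy, between the minima at either end, with the products together as one complex. The step has a 16.8 kcal/mol barrier. The blind guess of 12.0 kcal/mol for the barrier ended up 4.8 kcal/mol too low. Just one starting arrangement and conformer of the partners was followed.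

The bond orders are Wiberg values, computed with GFN2-xTB.

The carbon-oxygen bond that forms comes up now. The saddle point holds O3-C9 with a bond order of 0.41 in the transition structure. The product has O3-C9 measuring 1.34 Å in the path's last minimum, and the saddle point has an O3-C9 length of 1.85 Å at the saddle. The forecast of 1.70 Å for O3-C9 ended up 0.15 Å too short.

Then comes the bond to the imidazole ring. The reactant has C9-N8 at 1.45 Å at the path's reactant end, and the saddle point has C9-N8 at 1.53 Å at the transition state. The same saddle point holds C9-N8 with a bond order of 0.79.

On the acetate side, the product has an H3-O2 separation of 1.01 Å at the end of the path. The saddle point has H3-O2 measuring 1.13 Å at the transition state, and with it H3-O2 with a bond order of 0.54.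

The bond that gives up the proton remains. The reactant has O3-H3 at 0.99 Å in the path's first minimum. The saddle point holds O3-H3 with a bond order of 0.29 at the saddle and O3-H3 at 1.31 Å at the saddle. The forecast of 1.20 Å for O3-H3 was 0.11 Å too short. By the bond orders, the proton transfer is ahead of O3-C9 formation at the saddle, so the guess that O3-C9 would lead did not hold there. Zero-point energy is not part of the electronic energies, while a hydrogen moves in this step. A hydrogen bond that is not drawn joins the former H3 to N8 at the end. At the end of this path the imidazole has left the carbon; a shallow tetrahedral adduct on the way is not ruled out at the reference level.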